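Question: how far does the barrier of the step `CS/[CH:1]=[CH:5]/[C:2](C)=[CH2:4].NC(=O)[CH:7]=[CH2:6]>>CS[C@@H:1]1[CH:5]=[C:2](C)[CH2:4][CH2:6][C@H:7]1C(N)=O` differ from level to level, when every level is applied to the structures optimised at a single level?

Two bonds have to form, C4-C6 and C1-C7. Three drawn double bonds are given up: C4-C2 drops to a single bond, C5-C1 drops to a single bond and C6-C7 drops to a single bond. C2-C5 rises to a double bond. The step drawn here, read from left to right, is a Diels-Alder reaction. The molecule `[CH2:4]=[C:2](C)/[CH:5]=[CH:1]/SC` brings C1, C5, C2 and C4, and `[CH2:6]=[CH:7]C(N)=O` brings C6 and C7. In the product `CS[C@@H:1]1[CH:5]=[C:2](C)[CH2:4][CH2:6][C@H:7]1C(N)=O` these six carbons make up a six-membered ring, with the methylthio group on C1, the methyl group on C2 and the carbamoyl group on C7.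

The saddle point and the minima on both sides were optimised at B3LYP-D3(BJ)/def2-SVP, and every other level is a single point on those geometries. At the saddle point the reacting atoms form a ring of six atoms, and the transition state is exo, with the amide carbonyl group s-cis to the reacting C6-C7 double bond. What does each move away from the geometry's own level do to the barrier? How high is the barrier at each level? And what reaction energy belongs to each?

The level is B3LYP-D3(BJ)/def2-SVP in the gas phase, the energies are given in electronic energy and a barrier is counted from the separated molecules, unless something else is named.

Now the shifts. The opening change keeps the functional and exchanges the basis set: from B3LYP-D3(BJ)/def2-SVP to B3LYP-D3(BJ)/6-31G(d)//B3LYP-D3(BJ)/def2-SVP the barrier, counted from the separated molecules, moves by 0.3 kcal/mol: the two values count as about the same; both barriers are in electronic energy in the gas phase. The next change keeps the basis set and exchanges the functional: from B3LYP-D3(BJ)/def2-SVP to B3LYP/def2-SVP//B3LYP-D3(BJ)/def2-SVP the barrier, counted from the separated molecules, rises by 11.5 kcal/mol; both barriers are in electronic energy in the gas phase. Both parts change in the third case: from B3LYP-D3(BJ)/def2-SVP to B3LYP/6-31G(d)//B3LYP-D3(BJ)/def2-SVP the barrier, counted from the separated molecules, rises by 11.2 kcal/mol; both barriers are in electronic energy in the gas phase. Another functional on that basis set comes next: from B3LYP-D3(BJ)/def2-SVP to M06-2X/6-31G(d)//B3LYP-D3(BJ)/def2-SVP the barrier, counted from the separated molecules, rises by 3.2 kcal/mol; both barriers are in electronic energy in the gas phase. The series closes with a level that has its own functional and its own basis set: from B3LYP-D3(BJ)/def2-SVP to ωB97X-D/6-311+G(d,p)//B3LYP-D3(BJ)/def2-SVP the barrier, counted from the separated molecules, rises by 6.8 kcal/mol; both barriers are in electronic energy in the gas phase.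

The barriers themselves come in the same order. The saddle point has a barrier of 6.7 kcal/mol in electronic energy above the separated molecules at B3LYP-D3(BJ)/def2-SVP in the gas phase. With the basis set exchanged, the calculation gives a barrier of 6.4 kcal/mol in electronic energy above the separated molecules at B3LYP-D3(BJ)/6-31G(d)//B3LYP-D3(BJ)/def2-SVP in the gas phase. The exchange of functional brings a barrier of 18.2 kcal/mol in electronic energy above the separated molecules at B3LYP/def2-SVP//B3LYP-D3(BJ)/def2-SVP in the gas phase. With both parts exchanged, the saddle point has a barrier of 17.9 kcal/mol in electronic energy above the separated molecules at B3LYP/6-31G(d)//B3LYP-D3(BJ)/def2-SVP in the gas phase. The next level yields a barrier of 9.9 kcal/mol in electronic energy above the separated molecules at M06-2X/6-31G(d)//B3LYP-D3(BJ)/def2-SVP in the gas phase. The series closes with a barrier of 13.5 kcal/mol in electronic energy above the separated molecules at ωB97X-D/6-311+G(d,p)//B3LYP-D3(BJ)/def2-SVP in the gas phase.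

The two ends of the step remain, again level by level. The geometry's own level has a reaction energy that comes to -48.0 kcal/mol in electronic energy between the separate, relaxed molecules of the two sides at B3LYP-D3(BJ)/def2-SVP in the gas phase. The exchanged basis set brings a reaction energy that comes to -47.4 kcal/mol in electronic energy between the separate, relaxed molecules of the two sides at B3LYP-D3(BJ)/6-31G(d)//B3LYP-D3(BJ)/def2-SVP in the gas phase. The exchanged functional brings a reaction energy that comes to -37.4 kcal/mol in electronic energy between the separate, relaxed molecules of the two sides at B3LYP/def2-SVP//B3LYP-D3(BJ)/def2-SVP in the gas phase. With both parts exchanged, the step has a reaction energy that comes to -36.8 kcal/mol in electronic energy between the separate, relaxed molecules of the two sides at B3LYP/6-31G(d)//B3LYP-D3(BJ)/def2-SVP in the gas phase. The next entry in the series is a reaction energy that comes to -52.2 kcal/mol in electronic energy between the separate, relaxed molecules of the two sides at M06-2X/6-31G(d)//B3LYP-D3(BJ)/def2-SVP in the gas phase. The series ends with a reaction energy that comes to -49.1 kcal/mol in electronic energy between the separate, relaxed molecules of the two sides at ωB97X-D/6-311+G(d,p)//B3LYP-D3(BJ)/def2-SVP in the gas phase.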